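I begin with the bonds that form and break, and I read them off the drawing. `Oc1c(/C=N/C[C@H]2CCCO2)cc(Cl)c[c:2]1[Br:4].[Cu:3]<-1(<-[n]2c(cc(cc2)C(C)(C)C)-c2[n]1ccc(c2)C(C)(C)C)[N:1]1C(=O)CCC1>>[Cu:3]<-1(<-[n]2ccc(C(C)(C)C)cc2-c2cc(cc[n]21)C(C)(C)C)([c:2]1cc(Cl)cc(/C=N/C[C@H]2CCCO2)c1O)([N:1]1C(=O)CCC1)[Br:4]`. As the drawing has it, Cu3-C2 and Cu3-Br4 form while C2-Br4 breaks. The coordinates and energies stem from OrbMol v2, a neural network potential. I turn to the metal. What does it carry? In the starting complex Cu3 bears di-tert-butylbipyridine and a deprotonated pyrrolidinone. The bipyridine holds Cu3 through its ring nitrogens, with a tert-butyl group on each ring. N1 is the ring nitrogen of the lactam, bonded to Cu3 and to the carbonyl carbon. Now the aryl partner. C2 carries Br4. The ring carbon beside C2 carries a hydroxyl group, and a chlorine sits para to that hydroxyl. On the other side of the hydroxyl is an imine arm, which ends in a tetrahydrofuran ring. That arm stays as drawn through the step. In the final drawing Cu3 holds the bipyridine, N1, C2 and Br4, and the aryl ring keeps its other groups. I can name the event now. What happens here is the cleavage of an aryl-halogen bond at a neutral copper complex, an oxidative addition. The drawing leaves me with questions. How do the partners meet? At the start the two molecules make up one complex. Does the aryl halide touch the metal yet? At the start the aryl halide lies beside the complex and is not bound to Cu3, so the barrier holds its whole approach. Which spin state do I work with? The complex was taken as a singlet throughout. Now I follow the shape. How far does the carbon-bromine bond stretch? In the starting form C2-Br4 is 1.89 Å, at the top of the barrier 2.26 Å, in the final form 2.94 Å. How does the metal take up the aryl carbon? At the top of the barrier Cu3-C2 is 2.05 Å, in the final form 1.90 Å. And the bromine? Cu3-Br4 runs from 2.36 Å at the top of the barrier to 2.31 Å in the final form. What happens to the lactam nitrogen? At the top of the barrier Cu3-N1 is 1.96 Å, in the final form 1.88 Å. How do the angles at the metal open? The angle C2-Cu3-Br4 is 61° at the top of the barrier and 88° in the final form; at the top of the barrier the angle N1-Cu3-C2 is 90°, in the final form 82°. Now I turn to the energies. OrbMol v2 was fitted to ωB97M-V/def2-TZVPD, and a small network taught at this level on similar steps corrected the electronic energies. The electronic energies hold no zero-point energy. Numbers mean gas-phase electronic energy, counted from the starting form. The path climbs through a saddle point 35.7 kcal/mol above the start. The start is one located arrangement of the partners, in one conformer, which need not be the lowest. The step ends 27.0 kcal/mol above its start. From the final form I read a barrier of 8.7 kcal/mol for the way back. The other steps of the cycle were not computed. At the end of this step one nitrogen of the chelating ligand is held only loosely by copper.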